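Let us begin with what the drawing hands us. `COC[C:3]#[N+:9][CH-:4][C:6]1=[C:7]([CH3:8])CCC1>>COC/[CH:3]=[N:9]/[CH:4]=[C:6]1/CCC[C:7]1=[CH2:8]` On the left, C3 carries a methoxymethyl group and is joined to N9 by a triple bond. N9 holds the formal positive charge. Its other neighbour, C4, holds the formal negative charge and one hydrogen of its own. C4 is bonded to C6, a member of a five-membered carbon ring, and C6 is double-bonded to C7. C7, in the same ring, bears the methyl carbon C8, and H8 is one of the hydrogens on C8.

On the right, the former H8 is bonded to C3, which keeps its methoxymethyl group, and neither formal charge remains. So H8-C3 forms and H8-C8 breaks. C8-C7 rises to a double bond, C6-C4 rises to a double bond, C7-C6 drops to a single bond, and C3-N9 drops from a triple to a double bond. As drawn, from left to right, this step is a [1,6] shift of hydrogen from a methyl group, cis to the dipole on the far carbon of the vinyl group, to the nitrile carbon of a C-vinyl nitrile ylide, giving a 2-azatriene.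

How high is the saddle point for this transfer of H8, and how far does that number differ from level to level? What reaction energy goes with it? The saddle point and the minima on both sides were optimised at B3LYP-D3(BJ)/def2-SVP, and every other level here is a single point on those geometries. The setting, unless another is named: electronic energy, B3LYP-D3(BJ)/def2-SVP, the gas phase, with a barrier measured from the reactant at its lowest located minimum.

We take the shifts first, one level at a time. With B3LYP-D3(BJ)/def2-SVP as the reference, M06-2X/def2-TZVP//B3LYP-D3(BJ)/def2-SVP gives a barrier, counted from the reactant at its lowest located minimum, that is 4.5 kcal/mol higher, in electronic energy in the gas phase. The next level keeps that basis set and brings in a different functional. With B3LYP-D3(BJ)/def2-SVP as the reference, PBE0-D3(BJ)/def2-TZVP//B3LYP-D3(BJ)/def2-SVP moves the barrier, counted from the reactant at its lowest located minimum, by no more than 0.2 kcal/mol, in electronic energy in the gas phase: the two values count as about the same. The last level has a functional and a basis set of its own. With B3LYP-D3(BJ)/def2-SVP as the reference, ωB97X-D/6-311+G(d,p)//B3LYP-D3(BJ)/def2-SVP gives a barrier, counted from the reactant at its lowest located minimum, that is 1.8 kcal/mol higher, in electronic energy in the gas phase.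

What, then, are the barriers themselves for moving H8 across to C3? With the saddle point and the minima on both sides kept as optimised at B3LYP-D3(BJ)/def2-SVP, the barrier in electronic energy above the reactant at its lowest located minimum in the gas phase comes to 15.3 kcal/mol at B3LYP-D3(BJ)/def2-SVP, 19.8 kcal/mol at M06-2X/def2-TZVP, 15.5 kcal/mol at PBE0-D3(BJ)/def2-TZVP and 17.1 kcal/mol at ωB97X-D/6-311+G(d,p).

Now the reaction energies, for the whole path from the ylide on the left to the triene on the right. For the product with the former H8 on C3, the calculation gives a reaction energy of -18.3 kcal/mol in electronic energy between the reactant and the product, each at its lowest located minimum at B3LYP-D3(BJ)/def2-SVP in the gas phase. The reactant and product also carry a reaction energy of -20.3 kcal/mol in electronic energy between the reactant and the product, each at its lowest located minimum at M06-2X/def2-TZVP//B3LYP-D3(BJ)/def2-SVP in the gas phase. Next comes a reaction energy of -18.0 kcal/mol in electronic energy between the reactant and the product, each at its lowest located minimum at PBE0-D3(BJ)/def2-TZVP//B3LYP-D3(BJ)/def2-SVP in the gas phase. The list closes with a reaction energy of -21.1 kcal/mol in electronic energy between the reactant and the product, each at its lowest located minimum at ωB97X-D/6-311+G(d,p)//B3LYP-D3(BJ)/def2-SVP in the gas phase.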